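A: How high is the barrier for this gold step?

B: Take the drawing first. `[Au+:2]<-1(<-[P:4](C)(C)C)<-[C:5](C)#[C:3]1c1c([NH2:1])c(Sc2c3cc(Cl)ccc3[nH]c2C(OCC)=O)ccc1>>[Au:2]([C:3]1c2c(c(ccc2)Sc2c3cc(ccc3[nH]c2C(OCC)=O)Cl)[NH2+:1][C:5]=1C)<-[P:4](C)(C)C`

A: What sits on the metal?

B: The ligands of Au2 at the start include trimethylphosphine. An arrow shows a ligand atom that lends electrons to the metal, and arrows from neighbouring carbons stand for one side-on hold. Here the neighbouring pair on Au2 is the alkyne C3 and C5, with a methyl group on C5 and an aryl ring on C3. That ring carries the amino nitrogen N1, and beside N1 a sulfur links it to a chlorinated indole bearing an ethyl ester.

A: What changes in the step?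

B: As drawn, C5-N1 forms, and Au2-C5 breaks. What happens here is the attack of an ortho heteroatom on an aryl alkyne bound to gold.

A: And the method?

B: The source of the structures and energies is OrbMol v2, a neural network potential.

A: What did the forecast rest on?

B: The forecaster was given the drawing, the kind of step, the method and a note on the starting form, but no number. The forecaster reasoned that the cationic gold, held by the strongly donating phosphine, gripped the alkyne side-on and made it electrophilic. It took C3 as the natural anchor for the metal, with the aryl ring there, and saw the methyl on C5 supporting positive charge at the site of attack. It judged geometry the main penalty, as the rigid alkyne had to bend strongly inward for the ring to close. It also rated N1 a modest nucleophile, its lone pair being conjugated with the ring, and gave the sulfur substituent slight crowding and little electronic help. With no base present, it kept the proton on nitrogen, leaving a strained ammonium ring without indole aromaticity, yet it still thought the new sigma bonds outweighed the lost pi bond. It pictured the saddle point as fairly early to central, with the metal slipping toward C3.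

A: And the calculation?

B: OrbMol v2 imitates ωB97M-V/def2-TZVPD, and a small network taught at this level on similar steps corrected its electronic energies. The complex is a cation with one charge, taken without a counterion. Barriers count from the first minimum, in gas-phase electronic energy, if nothing else is said. The path crosses a saddle point 12.5 kcal/mol above the start in electronic energy. The barrier is that of one initial conformer. On the barrier in electronic energy the forecaster named 14.0 kcal/mol, which is 1.5 kcal/mol too high.

A: And in free energy?

B: The step costs 12.8 kcal/mol as the free energy of activation at 298 K and one atmosphere (Grimme's treatment of low modes). The thermal terms were taken from the uncorrected potential. The electronic energies hold no zero-point energy.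

A: Where does the path end?

B: Counted from the start, the final form is 13.3 kcal/mol lower in electronic energy. On the end minus the start in electronic energy the forecaster offered -6.0 kcal/mol, which is 7.3 kcal/mol too high. In free energy at 298 K the end lies at -9.6 kcal/mol against the start. The final form faces a barrier of 25.8 kcal/mol in electronic energy for the way back.

A: What does the geometry give?

B: At the saddle point C5-N1 is 2.34 Å, after the step 1.51 Å. The guess for C5-N1 in the transition state, 1.98 Å, turned out 0.36 Å too short. Au2-C5 goes from 2.29 Å through 2.71 Å at the saddle to 3.07 Å. The guess of 2.70 Å for Au2-C5 at the saddle point turned out 0.01 Å too short. Au2-C3 goes from 2.32 Å through 2.11 Å at the transition state to 2.07 Å. C3-C5 goes from 1.23 Å through 1.25 Å at the saddle point to 1.34 Å. Before the step the angle Au2-C3-C5 is 73°, at the transition state 104°, after the step 127°. The angle P4-Au2-C3 goes from 176° at the saddle point to 179° after the step. Au2-P4 is 2.30 Å before the step, 2.30 Å at the transition state and 2.31 Å after the step.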